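What sits on the reacting atoms, before any number is trusted? In `N=[C:6]=[CH2:1]` the central carbon C6 carries a nitrogen and a double bond to the methylene end C1. In `[H]/N=C(/N)[C:7](=O)[CH3:2]` the carbonyl carbon C7 carries its oxygen, the methyl carbon C2 and a further carbon that bears two nitrogens. The reaction as drawn is `N=[C:6]=[CH2:1].[H]/N=C(/N)[C:7](=O)[CH3:2]>>[H]/N=[C:6](/[CH2:1][C:7](=O)/C(N)=N\[H])[CH3:2]`. Reading across the arrow, C1-C7 is a new bond, C2-C6 is a new bond, C2-C7 breaks, and C1-C6 drops to a single bond. The methyl group has changed carbons, from C7 to C6, and the methylene end now stands on C7.

At the saddle point between the two sides, C1, C2, C6 and C7 form a ring of four atoms. Where was that structure found? It was optimised, with the minima on both sides, at B3LYP-D3(BJ)/def2-SVP in the gas phase, and every other level named below is a single point on those geometries.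

A careful reader now has three things to ask. How high is the barrier? How much of that height belongs to the level chosen? What does the dispersion term contribute? What follows is electronic energy at B3LYP-D3(BJ)/def2-SVP in the gas phase wherever nothing else is named, with each barrier counted from the separated molecules.

Take the dispersion term to begin with. At B3LYP-D3(BJ)/def2-SVP, in electronic energy, the D3(BJ) dispersion term lowers the barrier, counted from the separated molecules, by 6.7 kcal/mol. What does a move to a level with another functional and another basis set do? Going from B3LYP-D3(BJ)/def2-SVP to M06-2X/def2-TZVP//B3LYP-D3(BJ)/def2-SVP, in electronic energy in the gas phase, raises the barrier, counted from the separated molecules, by 4.8 kcal/mol. A further functional on that same basis set is the next test. Going from B3LYP-D3(BJ)/def2-SVP to ωB97M-V/def2-TZVP//B3LYP-D3(BJ)/def2-SVP, in electronic energy in the gas phase, raises the barrier, counted from the separated molecules, by 4.7 kcal/mol.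

Those are differences, and the height at each level is still missing. The starting point is a barrier in electronic energy above the separated molecules at B3LYP-D3(BJ)/def2-SVP in the gas phase that comes to 55.1 kcal/mol. The calculation then has a barrier in electronic energy above the separated molecules at B3LYP/def2-SVP//B3LYP-D3(BJ)/def2-SVP in the gas phase that comes to 61.8 kcal/mol. Next comes a barrier in electronic energy above the separated molecules at M06-2X/def2-TZVP//B3LYP-D3(BJ)/def2-SVP in the gas phase that comes to 59.9 kcal/mol. The remaining level brings a barrier in electronic energy above the separated molecules at ωB97M-V/def2-TZVP//B3LYP-D3(BJ)/def2-SVP in the gas phase that comes to 59.8 kcal/mol.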